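Read the groups off the drawing: `C[C-:9]1O[C:8](N)=[N+:2](C)[C@@H:6]1O>>C/[C:9](O/[C:8](N)=[N:2]/C)=[CH:6]\O`. A class here gathers steps in which the same bonds change; in this step a carbon-nitrogen bond breaks and a carbon-carbon single bond becomes a double bond; its fellow members are steps that start from one molecule, from a public data set, recomputed here. In the steps of one class the same bonds change and the same ones share an atom; the members have at most 10 non-hydrogen atoms. The reactant is a five-membered ring of three carbons, one nitrogen and one oxygen, running from C9 through the ring oxygen, C8, N2 and C6 and back to C9. C9 carries a methyl group and a formal negative charge, and it is bonded to the ring oxygen and to C6. Its neighbour C6 carries one hydrogen and a hydroxyl group, and it is also bonded to N2. N2 carries a methyl group and a formal positive charge, and it has a double bond to C8. C8 carries an amino group and stands between N2 and the ring oxygen. One molecule goes in and one molecule comes out. C6-N2 breaks, and the ring opens at that bond. C9-C6 rises to a double bond. The product is a neutral open chain whose new feature is that double bond between C9 and C6: C9 now bears the methyl group and the oxygen that links it to C8, C6 bears the hydrogen and the hydroxyl group, and N2 bears its methyl group and the double bond to C8. Both barriers count from the minimum at the reactant end of the path, at B3LYP-D3(BJ)/def2-SVP, with geometries and harmonic frequencies of that level, as an ideal gas at 298.15 K and 1 atm; in this class one molecule passes through the saddle point. Three terms lead from the electronic barrier to the free energy of activation: zero-point energy, thermal enthalpy, and minus the temperature times the entropy, each as a change. A correction of -0.9 kcal/mol leads from this step's barrier of 5.9 kcal/mol in electronic energy to 5.0 kcal/mol in free energy. 74 steps of the class are counted: their median correction is -1.0 kcal/mol, and four of five run from -1.6 kcal/mol to -0.5 kcal/mol; this step's correction lies inside that range. Taking 1.0 kcal/mol off the electronic barrier of each of these steps gave the one in free energy to within 0.6 kcal/mol in at least four cases in five: the margin to keep. Here: 5.9 kcal/mol less 1.0 kcal/mol leaves 4.9 kcal/mol, against 5.0 kcal/mol computed: 0.1 kcal/mol apart, inside the margin.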